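Which bonds have to be made and broken in `FC(F)(F)OC[C:5](COC(F)(F)F)=[O+:4][O-:9].C[OH:1]>>C[O:1][C:5](COC(F)(F)F)(COC(F)(F)F)[O:4][OH:9]`?

The step drawn here, read from left to right, is an addition of the O-H bond of a single water or alcohol molecule across a carbonyl oxide, computed in the gas phase.

Two bonds have to be made, C5-O1 and O9-H1, and one has to be broken, O1-H1. C5-O4 drops to a single bond. Two molecules stand on the left. One is the carbonyl oxide `[O-:9][O+:4]=[C:5](COC(F)(F)F)COC(F)(F)F`, in which carbon C5 is doubly bonded to O4. O4 carries a formal positive charge and the terminal oxygen O9 a formal negative charge. C5 also bears two identical arms, each a methylene group that leads through an oxygen to a trifluoromethyl group. The other molecule is methanol, `C[OH:1]`, whose hydroxyl oxygen O1 carries the hydrogen H1. One molecule stands on the right, `C[O:1][C:5](COC(F)(F)F)(COC(F)(F)F)[O:4][OH:9]`, and it carries no formal charges. The new bonds sit at the two ends of the three-atom chain of C5, O4 and O9, with O4 in the middle. O1 is now the methoxy oxygen on C5, which has four single bonds as drawn. The former H1 now sits on O9, which ends a hydroperoxide group. The two arms on C5 are alike, so C5 is no stereocentre in the product.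

In this class two molecules become one; for both reaction energies the reactant side's energy is taken off the product side's: a difference between the separate, relaxed molecules of the two sides; the level is B3LYP-D3(BJ)/def2-SVP in the gas phase, for geometries and harmonic frequencies too. This step has an electronic reaction energy of -50.5 kcal/mol; with zero-point energy it stands at -47.1 kcal/mol: a correction of +3.4 kcal/mol. The correction is a change in zero-point energy, the energy that every vibration keeps even at absolute zero: where two molecules join, part of their translation and rotation turns into new vibrations, which add to the product side's zero-point energy. Over 22,029 computed steps of every class in which two molecules become one (up to 28 non-hydrogen atoms), around a median of +4.5 kcal/mol, four in five of the corrections lie from +3.4 kcal/mol to +5.6 kcal/mol; without a class to go by, the estimate is the electronic reaction energy plus 4.5 kcal/mol, give or take 1.1 kcal/mol. That margin comes from the classes counted, most of them cycloadditions, and holds less often outside them. In this class by itself 95 steps are counted: a median correction of +3.7 kcal/mol, with four in five from +2.9 kcal/mol to +4.9 kcal/mol; this step lies inside that range. The class's rule gives a further step's reaction energy with zero-point energy as its electronic reaction energy plus 3.7 kcal/mol, give or take 1.2 kcal/mol (how far that range reaches from its median); neither margin says how accurate a reaction energy is at this level: each measures the spread of the correction. Worked on this step, the rule by the count of molecules gives -46.0 kcal/mol; computed: -47.1 kcal/mol; 1.1 kcal/mol apart, inside the count's margin of 1.1 kcal/mol. The class's rule yields -50.5 kcal/mol plus 3.7 kcal/mol, that is -46.8 kcal/mol, and leaves 0.3 kcal/mol to the computed -47.1 kcal/mol: inside the class's margin of 1.2 kcal/mol; on this step the class's rule is the closer of the two.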